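Asked for the step `C[C@@H](O)[CH2:7][CH2:9][CH:2]=O>>C[C@@H](O)[CH:7]=[CH2:9].O=[CH2:2]` are the height of the barrier and the look of the transition state.

The forecaster could see the structures, the bonds that change, the level and the medium; it could see no number of the calculation. The structures can be read as follows. The open chain ends in the aldehyde carbon C2, which is joined to C9, and C9 is joined to C7. C7 carries H7 and is bonded to the carbon that bears the hydroxyl group and the methyl group. On the way to products the C2-H7 bond forms, the C7-H7 and C9-C2 bonds break, and C7-C9 rises to a double bond. The chain thus splits into a terminal alkene and a carbonyl fragment of one carbon. In the transition state the reacting atoms C7, C9, C2 and H7 make a ring of four atoms, and the hydrogen passes from one carbon to another.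

The forecaster reasoned that this would be a four-centre fragmentation. The forecaster thought that a hydrogen shift coupled to a carbon-carbon cleavage would be forbidden by orbital symmetry for a fully concerted suprafacial motion. The forecaster assumed that the carbon bearing the hydroxyl and methyl groups would act as a spectator. The forecaster concluded that the barrier should lie in the range of forbidden fragmentations. The forecaster reasoned that the step should be endothermic because a carbon-carbon sigma bond would be traded for a pi bond. The forecaster concluded that such a step should have a late transition state, displaced toward products. The forecaster pictured the hydrogen bridging two carbons that would be pulling apart. It expected H7 to stand closer to C2 than to C7 at that point.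

Turning to the calculation, what follows is electronic energy at ωB97M-V/def2-TZVP on geometries from B3LYP-D3(BJ)/def2-SVP in the gas phase wherever nothing else is named, with each barrier counted from the minimum at the reactant end of the path. The saddle point carries a single imaginary frequency of 994i cm-1, and the path runs in one stage. How high is the climb to it? The calculation gives a barrier in electronic energy above the minimum at the reactant end of the path at ωB97M-V/def2-TZVP//B3LYP-D3(BJ)/def2-SVP in the gas phase that comes to 69.5 kcal/mol. The blind forecast of 76.0 kcal/mol for the barrier in electronic energy above the minimum at the reactant end of the path at ωB97M-V/def2-TZVP//B3LYP-D3(BJ)/def2-SVP in the gas phase came out 6.5 kcal/mol too high. The two ends of the path are separated by a reaction energy in electronic energy between the minima at the two ends of the path at ωB97M-V/def2-TZVP//B3LYP-D3(BJ)/def2-SVP in the gas phase that comes to 26.3 kcal/mol.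

Where does the hydrogen stand at the saddle point? The bond that H7 leaves shows C7-H7 measuring 1.10 Å at the reactant end of the path and then C7-H7 measuring 1.70 Å at the transition state. The forecast of 1.52 Å for C7-H7 came out 0.18 Å too short. On the receiving side, the product end has C2-H7 measuring 1.12 Å at the product end of the path, while the saddle point has C2-H7 measuring 1.22 Å at the transition state. The forecast of 1.35 Å for C2-H7 came out 0.13 Å too long. The bond that joins the two fragments shows C9-C2 measuring 1.51 Å at the reactant end of the path and then C9-C2 measuring 1.70 Å at the transition state. In the motion across the saddle point, C7-H7 makes up 75% of the stretching of the three forming and breaking bonds in the imaginary mode, and C2-H7 makes up 17% of the stretching of the three forming and breaking bonds in the imaginary mode.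

How far has each bond come? Here by bond order is meant the Wiberg bond order in the IAO basis, by charge the IAO charge, at B3LYP-D3(BJ)/def2-SVP. The structure at the saddle point holds C2-H7 with a bond order of 0.66 at the transition state, C7-H7 with a bond order of 0.20 and C9-C2 with a bond order of 0.70. The bond between the two alkene carbons appears as C7-C9 with a bond order of 1.18. The atom that gives up H7 shows a charge of -0.25 e on C7 at the reactant end of the path and then a charge of 0.00 e on C7 at the transition state. The atom that receives H7 shows a charge of 0.28 e on C2 at the reactant end of the path and then a charge of 0.12 e on C2 at the transition state. Bond by bond, C7-H7 stands at 80% of its change in bond order, and C2-H7 stands at 72% of its change in bond order. For the carbon-carbon cleavage, C9-C2 stands at 31% of its change in bond order. Along the path C7-H7 changes before C9-C2, and along the path C9-C2 lags behind C2-H7. The three forming and breaking bonds have made 61% of their change in bond order on average at the transition state. On where the saddle point lies along the path, the blind forecast that the transition state would be late holds: the transition state is late.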